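How high is the barrier of this step, and what does its transition state look like: `CO[c:3]1o[cH:1][cH:4][cH:5]1.Fc1ccc(C[CH:7]=[O:2])cc1>>CO[C@:3]12O[C@H:1]([CH:4]=[CH:5]1)[C@@H:7](Cc1ccc(F)cc1)[O:2]2`?

Good question, and we can take it the way a forecaster took it before any calculation. Begin with what that forecaster could see: the two structures and the bonds that change. Every number of the calculation stayed out of its sight, so the reasoning had to start from the drawing alone, and so shall we.

Partner A is `CO[c:3]1[cH:5][cH:4][cH:1]o1`, which bears C1, C3, C4 and C5, and partner B is `[O:2]=[CH:7]Cc1ccc(F)cc1`, which bears O2 and C7. As drawn, from left to right, this step is a hetero-Diels-Alder reaction of a diene with a heterodienophile.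

Read the drawing atom by atom. C3 is the ring carbon that carries the methoxy group, and C1 is the ring carbon on the other side of the ring oxygen, bearing a hydrogen. C4 and C5 link them along the remaining edge of the ring. C7 is the aldehyde carbon and O2 its oxygen, and a methylene group links C7 to the fluorinated benzene ring. Two bonds form: C1-C7 and C3-O2. In the drawn product, C4-C5 rises to a double bond, C7-O2 drops to a single bond, and C1-C4 and C5-C3 drop to single bonds.

From these structures the forecaster reasoned that the methoxy group on C3 would feed electron density through the ring to C1. It expected C1 to attack C7 and the C1-C7 bond to run ahead of C3-O2. The forecaster pictured C1-C7 as the shorter of the two forming bonds at the transition state, and it expected C3-O2 to stay long. The forecaster judged the aldehyde a poor partner without any acid to activate it. It reasoned that the furan ring would also have to give up its special ring stabilisation, and that both costs would weigh on the barrier. The forecaster thought the adduct would be only marginally stable because the new carbon-oxygen bond would be weak. It concluded that the transition state would be late.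

Now let the calculation speak, one question at a time. Energies are given in electronic energy at ωB97M-V/def2-TZVP//B3LYP-D3(BJ)/def2-SVP in the gas phase and a barrier is counted from the separated molecules, unless something else is named. What lies between the two sides? The optimised structure has a single imaginary frequency of 326i cm-1, and the path runs in one stage.

How high is that saddle point? The calculation arrives at a barrier that comes to 14.1 kcal/mol in electronic energy above the separated molecules at ωB97M-V/def2-TZVP//B3LYP-D3(BJ)/def2-SVP in the gas phase. The blind forecast of 27.0 kcal/mol for the barrier in electronic energy above the separated molecules at ωB97M-V/def2-TZVP//B3LYP-D3(BJ)/def2-SVP in the gas phase proved 12.9 kcal/mol too high. For the step as a whole there is a -6.7 kcal/mol reaction energy in electronic energy between the separate, relaxed molecules of the two sides at ωB97M-V/def2-TZVP//B3LYP-D3(BJ)/def2-SVP in the gas phase.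

Next, the two forming bonds. The finished carbon-carbon bond has a C1-C7 distance of 1.57 Å at the product end of the path, and the path passes through a C1-C7 distance of 1.79 Å at the transition state. The forecast of 2.02 Å for C1-C7 proved 0.23 Å too long. The finished carbon-oxygen bond has a C3-O2 distance of 1.46 Å at the product end of the path, and the saddle point has a C3-O2 distance of 2.18 Å at the transition state. The forecast of 2.48 Å for C3-O2 proved 0.30 Å too long.

What about the electrons? By bond order is meant the Wiberg bond order in the IAO basis, by charge the IAO charge, at B3LYP-D3(BJ)/def2-SVP. The frontier orbitals of the partners come first. Partner A brings the HOMO of partner A at -5.5 eV at B3LYP-D3(BJ)/def2-SVP, and partner B brings the LUMO of partner B at -0.9 eV at B3LYP-D3(BJ)/def2-SVP. The gap from the HOMO of partner B to the LUMO of partner A at B3LYP-D3(BJ)/def2-SVP, 7.4 eV, is larger than the gap from the HOMO of partner A to the LUMO of partner B at B3LYP-D3(BJ)/def2-SVP, 4.6 eV. Partner A has given up 0.39 e of charge at the transition state, and partner B has taken up 0.39 e of charge at the transition state. O2 carries a charge of -0.38 e on O2 at the reactant end of the path and then a charge of -0.58 e on O2 at the transition state. C7 carries a charge of 0.27 e on C7 at the reactant end of the path and then a charge of 0.15 e on C7 at the transition state.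

Now the bond orders at the saddle point. Around the furan ring the structure has a C4-C5 bond order of 1.65, a C1-C4 bond order of 1.16 and a C5-C3 bond order of 1.18. The aldehyde bond shows a C7-O2 bond order of 1.33. The forming bonds show a C1-C7 bond order of 0.65 and a C3-O2 bond order of 0.24. C1-C7 stands at 69% of its change in bond order, and C3-O2 stands at 27% of its change in bond order. Along the path C1-C7 changes before C3-O2. On average the two forming bonds stand at 48% of their change in bond order at the transition state. The blind forecast that the transition state would be late does not hold: the transition state is central.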